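`[H]/[O+:6]=[C-:1]/[CH:5](C)/[C:9](N)=C\N`

The bonds to make and break, C1-C9 and C9-C5, belong to this step: `[H]/[O+:6]=[C-:1]/[CH:5](C)/[C:9](N)=C\N>>C/[CH:5]=[C:1]([OH:6])\[C:9](N)=C/N`. The steps classed with this one are steps that start from one molecule, taken from a public data set and computed anew; they share one pattern of bonds with it: a carbon-carbon bond forms, a carbon-carbon bond breaks, a carbon-carbon single bond becomes a double bond and a carbon-oxygen double bond becomes a single bond. Membership goes by the changing bonds and by which of them share an atom, not by what else the molecule bears; the largest member has 10 non-hydrogen atoms. Reactant first, for my own notes. It is an open chain that ends in C1. C1 has two neighbours, C5 and O6, carries no hydrogen and is drawn with a formal negative charge. O6 carries one hydrogen and a formal positive charge, and C1-O6 is drawn as a double bond. C5 is the saturated carbon of the chain: it bears one hydrogen and a methyl group, and it links C1 to C9. C9 bears an amino group and is double-bonded to a carbon with a second amino group on it. In the step, C9 trades C5 for C1 as its neighbour. At the saddle point C1, C5 and C9 form a three-membered ring, and O6 lies outside it. C1-O6 drops to a single bond and C1-C5 rises to a double bond. The product is an enol and a diene: C1 now bears the hydroxyl oxygen O6 and stands joined to C9 between the two double bonds, C5 bears its methyl group and hydrogen on the new double bond, and both formal charges are gone. Electronic energies in the gas phase, barriers from the minimum at the reactant end of the path; both levels on geometries from B3LYP-D3(BJ)/def2-SVP. +2.0 kcal/mol: by so much this step's barrier moves from M06-2X/def2-TZVP, 16.8 kcal/mol, to ωB97M-V/def2-TZVP, 18.8 kcal/mol. The class's own record, 62 steps computed alike: a median move of +1.8 kcal/mol, eight of ten from +1.2 kcal/mol to +3.1 kcal/mol: this step lies inside that span. For a next step of this class computed alike, add the class's median to its barrier at M06-2X/def2-TZVP and allow 1.3 kcal/mol either way for the barrier at ωB97M-V/def2-TZVP: of the steps counted, eight of ten or more bear that out. Left as it stands, this step's 16.8 kcal/mol at M06-2X/def2-TZVP lies 2.0 kcal/mol from its barrier at ωB97M-V/def2-TZVP; once the median is added the distance is 0.2 kcal/mol (the sum: 18.6 kcal/mol): within the allowance. The 62 steps counted include this step.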